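`Fc1ccccc1[C:4]#[N+:8][S-:5].FC(F)[C:3]#[CH:1]>>Fc1ccccc1-[c:4]1[n:8][s:5][c:3](C(F)F)[cH:1]1`

`CCC[C:4]#[N+:8][S-:5].FC(F)[C:3]#[CH:1]>>CCC[c:4]1[n:8][s:5][c:3](C(F)F)[cH:1]1`

One class holds both reactions shown: taken from left to right as drawn, either one is a 1,3-dipolar cycloaddition of a nitrile sulfide to an alkyne.

The 2-fluorophenyl member and the propyl member start from the same alkyne, a terminal one with a hydrogen on C1 and a difluoromethyl group on C3. Each member brings to it a nitrile sulfide, a chain of C4, N8 and S5 with a positive formal charge on N8 and a negative one on S5. On the left-hand side of each reaction these are two separate molecules, with C4-N8 and C1-C3 drawn as triple bonds. On the right-hand side stands one molecule, a five-membered ring of three carbons, one nitrogen and one sulfur, with no formal charges. Two new bonds appear in both members: C4-C1 forms between the nitrile carbon and the terminal alkyne carbon, and S5-C3 forms between the sulfur and the alkyne carbon that bears the difluoromethyl group. No pair of bonded atoms comes apart: C4-N8 and C1-C3, triple on the left-hand side, are ring bonds on the right-hand side. The one group changed is the substituent on C4, 2-fluorophenyl in the 2-fluorophenyl member and propyl in the propyl member. On both sides it sits directly on an atom whose bonds change: the nitrile carbon on the left-hand side, the ring carbon between N8 and C1 on the right-hand side. The fluorine of the 2-fluorophenyl member stands on the benzene ring, on the carbon next to the one attached to C4, outside the atoms whose bonds change.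

What is compared throughout is the electronic reaction energy at B3LYP-D3(BJ)/def2-SVP; lower means further towards the negative; at 1.0 kcal/mol or less apart, two reaction energies are too close to call; right-hand side less left-hand side, taken between the separate, relaxed molecules of the two sides: that is either member's reaction energy; the structures of reactants and products were optimised once, in the gas phase, and both media use them.

In the gas phase the 2-fluorophenyl member shows a reaction energy of -84.4 kcal/mol, the propyl member one of -83.5 kcal/mol; neither is named as the lower, since 0.9 kcal/mol is too close to call.

Taken in a conductor-like polarizable continuum model of toluene, the reaction energy is -82.3 kcal/mol in the 2-fluorophenyl member's case and -80.7 kcal/mol in the propyl member's; the two differ by 1.6 kcal/mol, with the 2-fluorophenyl member the lower.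

The difference, the propyl member's reaction energy less the 2-fluorophenyl member's, is itself a reaction energy: that of a formal exchange, the propyl member's reaction run forwards and the 2-fluorophenyl member's run backwards.

From the gas phase to the conductor-like model of toluene, +2.1 kcal/mol is the shift of the 2-fluorophenyl member's reaction energy and +2.8 kcal/mol that of the propyl member's; with its sign, the difference is +0.9 kcal/mol before and +1.6 kcal/mol after the change, 0.7 kcal/mol apart.

Within the class (363 counted pairs from 281 reactions), this change of medium shifts a reaction energy by 1.8 kcal/mol and the difference within a pair by 0.2 kcal/mol, median sizes; in eight pairs out of ten the difference changes by at most 0.6 kcal/mol; a lower member can be named in the gas phase in 186 pairs: in the conductor-like model of toluene the same member is lower in 176, the other in none, and the call is too close in 10; this pair is one of the pairs counted for the class.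

Given a further pair from this class, the difference in the gas phase is kept as the estimate in the conductor-like model of toluene, with 0.6 kcal/mol either way covering eight cases out of ten; the lower member stays the lower in 176 of 186 pairs that can be ranked; for a single reaction energy the median shift is 1.8 kcal/mol: at least twice a difference's 0.2 kcal/mol; whether the continuum model is right in itself, these counts do not say.

Carried over unchanged, this pair's difference would be off by 0.7 kcal/mol, outside the 0.6 kcal/mol allowed; no ranking can be given in the gas phase; in the conductor-like model of toluene the 2-fluorophenyl member is the lower.

How often such an estimate holds was counted on some computed cases of the class; for further cases it may hold less often.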